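Bonds to make and break in `CC/[CH:9]=[N+:3](/C)[O-:5].CS(=O)(=O)[C:2](C)=[CH2:1]>>CC[C@@H:9]1[N:3](C)[O:5][CH2:1][C@:2]1(C)S(C)(=O)=O`: C9-C2 and O5-C1 are the two that form. C9-N3 drops to a single bond. C2-C1 drops to a single bond. Nothing drawn as a single bond on the left is lost.

Reading the left side: C9 carries the ethyl group and a hydrogen, N3 carries a methyl group and a formal plus charge, and O5 carries a formal minus charge. On the alkene, C2 holds a methyl group and the methylsulfonyl group, and C1 is the methylene end. The right side has a five-membered ring made of C9, N3, O5, C1 and C2, and neither N3 nor O5 carries a formal charge there.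

As drawn, from left to right, this step is a 1,3-dipolar cycloaddition of a nitrone to an alkene.

The saddle point has the exo shape, with the methylsulfonyl group as the reference group. It and the minima on both sides were optimised at B3LYP-D3(BJ)/def2-SVP in the gas phase, and every other level in these notes is a single point on those structures.

Open questions for this one saddle point: what does each other level do to the barrier, and in which direction? How high is the barrier at each level? Where do the two sides of the reaction lie relative to each other at each level?

Here the level is B3LYP-D3(BJ)/def2-SVP in the gas phase, energies are told in electronic energy and a barrier is measured from the separated molecules, save where something else is named.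

Shifts come before barriers, one level at a time. To begin, in electronic energy in the gas phase, the change from B3LYP-D3(BJ)/def2-SVP to B3LYP/6-31G(d)//B3LYP-D3(BJ)/def2-SVP raises the barrier, counted from the separated molecules, by 13.5 kcal/mol. Next, in electronic energy in the gas phase, the change from B3LYP-D3(BJ)/def2-SVP to PBE0-D3(BJ)/def2-TZVP//B3LYP-D3(BJ)/def2-SVP raises the barrier, counted from the separated molecules, by 6.5 kcal/mol. Then, in electronic energy in the gas phase, the change from B3LYP-D3(BJ)/def2-SVP to ωB97M-V/def2-TZVP//B3LYP-D3(BJ)/def2-SVP raises the barrier, counted from the separated molecules, by 7.8 kcal/mol.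

Two levels remain, and their names differ only in basis set. For one of them, in electronic energy in the gas phase, the change from B3LYP-D3(BJ)/def2-SVP to ωB97X-D/6-311+G(d,p)//B3LYP-D3(BJ)/def2-SVP raises the barrier, counted from the separated molecules, by 8.2 kcal/mol. For the other, in electronic energy in the gas phase, the change from B3LYP-D3(BJ)/def2-SVP to ωB97X-D/def2-SVP//B3LYP-D3(BJ)/def2-SVP raises the barrier, counted from the separated molecules, by 2.9 kcal/mol.

And the barriers themselves, with the geometry's own level in front and the others in the same order?

Keeping the structures of the saddle point and of the minima on both sides as B3LYP-D3(BJ)/def2-SVP gave them, the barrier in electronic energy above the separated molecules in the gas phase is 5.2 kcal/mol at B3LYP-D3(BJ)/def2-SVP, 18.7 kcal/mol at B3LYP/6-31G(d), 11.7 kcal/mol at PBE0-D3(BJ)/def2-TZVP, 13.0 kcal/mol at ωB97M-V/def2-TZVP, 13.4 kcal/mol at ωB97X-D/6-311+G(d,p) and 8.1 kcal/mol at ωB97X-D/def2-SVP.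

Now the reaction energies, in that same order of levels. The geometry's own level gives a reaction energy of -31.9 kcal/mol between the separate, relaxed molecules of the two sides, in electronic energy at B3LYP-D3(BJ)/def2-SVP in the gas phase. Next comes a reaction energy of -18.7 kcal/mol between the separate, relaxed molecules of the two sides, in electronic energy at B3LYP/6-31G(d)//B3LYP-D3(BJ)/def2-SVP in the gas phase. Then comes a reaction energy of -28.6 kcal/mol between the separate, relaxed molecules of the two sides, in electronic energy at PBE0-D3(BJ)/def2-TZVP//B3LYP-D3(BJ)/def2-SVP in the gas phase. The fourth value is a reaction energy of -31.3 kcal/mol between the separate, relaxed molecules of the two sides, in electronic energy at ωB97M-V/def2-TZVP//B3LYP-D3(BJ)/def2-SVP in the gas phase. The fifth value is a reaction energy of -30.8 kcal/mol between the separate, relaxed molecules of the two sides, in electronic energy at ωB97X-D/6-311+G(d,p)//B3LYP-D3(BJ)/def2-SVP in the gas phase. The sixth value is a reaction energy of -37.3 kcal/mol between the separate, relaxed molecules of the two sides, in electronic energy at ωB97X-D/def2-SVP//B3LYP-D3(BJ)/def2-SVP in the gas phase.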